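`C[C@@H:2](O)[N@@H+:6](C)[O-:9]`

The bonds to make and break, C2-O9 and C2-N6, can be read straight off the drawing: `C[C@@H:2](O)[N@@H+:6](C)[O-:9]>>C[CH:2](O)[O:9][NH:6]C`. What changes in this step is this: a carbon-oxygen bond forms and a carbon-nitrogen bond breaks; the class of this step holds steps that start from one molecule, taken from a public data set and computed anew, that share one pattern of such changes with it. In the steps of one class the same bonds change and the same ones share an atom; the members have at most 10 non-hydrogen atoms. C2-O9 forms and C2-N6 breaks, with C2 as the atom that the two bonds share. The reactant is an open chain of six non-hydrogen atoms, and it carries two formal charges on neighbouring atoms. N6 holds the positive charge: it bears a hydrogen and a methyl group and is joined to both C2 and O9. O9 holds the negative charge, has N6 as its one bonded neighbour and bears no hydrogen. The molecule as a whole is neutral. Besides N6, C2 bears a methyl group, a hydroxyl group and a hydrogen, and it is drawn as a stereocentre. N6, with four different substituents, is drawn with a set configuration as well. C2 and O9 both sit on N6, so the carbon and the oxygen to be joined are separated by one atom. The product has no formal charges. C2 now carries two oxygens, the hydroxyl oxygen and O9, and O9 has two bonded neighbours, C2 and N6. N6 is an uncharged nitrogen bearing a hydrogen, a methyl group and O9. Gas phase, electronic energies, barriers from the minimum at the reactant end of the path; the geometries come from B3LYP-D3(BJ)/def2-SVP. This step's barrier is 57.1 kcal/mol at M06-2X/def2-TZVP and 53.9 kcal/mol at ωB97M-V/def2-TZVP: it moves by -3.2 kcal/mol. Its class, 145 steps computed alike, has a median of -2.1 kcal/mol for that change, with eight of ten from -3.2 kcal/mol to +0.1 kcal/mol: this step lies at the lower edge of that span. The class's median move, -2.1 kcal/mol, is smaller than the allowance, so it is the allowance that counts; take the barrier at M06-2X/def2-TZVP of a next step computed alike and add the median of its class; the barrier at ωB97M-V/def2-TZVP should lie within 2.2 kcal/mol of that: of the steps counted, eight of ten or more bear that out. With nothing added this step's barriers at M06-2X/def2-TZVP and at ωB97M-V/def2-TZVP lie 3.2 kcal/mol apart; the class's median added gives a sum of 55.0 kcal/mol, 1.1 kcal/mol away: within the allowance. The 145 steps counted include this step.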